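`CO/[CH:6]=[CH:4]/[CH:9]=[CH2:3].O=C[C:8](F)=[CH2:2]`

The forecaster thought first of the methoxy group on C6 when it saw the structures. The step is drawn as `CO/[CH:6]=[CH:4]/[CH:9]=[CH2:3].O=C[C:8](F)=[CH2:2]>>CO[C@@H:6]1[CH:4]=[CH:9][CH2:3][C@:8](F)(C=O)[CH2:2]1`. The step drawn here, read from left to right, is a Diels-Alder reaction. Partner A is `[CH2:3]=[CH:9]/[CH:4]=[CH:6]/OC`, which bears C3, C4, C6 and C9, and partner B is `[CH2:2]=[C:8](F)C=O`, which bears C2 and C8. The four-carbon chain of partner A runs C6, C4, C9, C3, with the methoxy group on C6 and a methylene end at C3. In partner B the double bond joins C8 to the methylene carbon C2, and C8 carries both the fluorine and the formyl group. Two new bonds form, C3-C8 and C6-C2, and a ring of six carbons closes. C9-C4 rises to a double bond, while C3-C9, C4-C6 and C8-C2 each drop to a single bond. In the product ring C2 stands between C6 and C8.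

The forecaster reasoned that the methoxy group should push electron density along the chain and make C3 the most nucleophilic carbon. It judged C2 to be the most electrophilic site of partner B. The forecaster concluded that the natural pairing would join C3 to C2. The forecaster thought that the drawn pairing of C3 with C8 and C6 with C2 would run against the charge distribution. The forecaster expected this mismatch to push the barrier above that of the matched pairing.

The two forming bonds were expected to differ in length. The open methylene C2 should be the stronger electrophile, and the contact C6-C2 should be the shorter of the two. C8 with its two substituents was thought to be less electrophilic, and C3-C8 should stay the longer contact. The forecaster reasoned that the mismatch would force extra bond-making before any charge transfer paid off, and it concluded that the transition state should be central.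

The calculation takes up the same questions one at a time. Its transition state has a single imaginary frequency of 493i cm-1. Along the path the bonds change in one stage. The reacting atoms form a ring of six atoms in an endo, s-cis arrangement, with formyl as the reference group.

How long are the two new bonds at this point? The optimised structure shows a C3-C8 distance of 2.31 Å at the transition state, and the forecast of 2.45 Å for C3-C8 was 0.14 Å too long, which counts as a hit. The other forming bond appears as a C6-C2 distance of 2.10 Å, and the forecast of 2.15 Å for C6-C2 was 0.05 Å too long, which counts as a hit. The path closes on a C3-C8 distance of 1.53 Å at the product end of the path and a C6-C2 distance of 1.54 Å.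

How far have the bonds come at the saddle point? By bond order is meant the Wiberg bond order in the IAO basis, by charge the IAO charge, at B3LYP-D3(BJ)/def2-SVP. The bond order of C6-C2 at the transition state, 0.43, is larger than that of C3-C8, 0.29. Along the chain of partner A the same structure has C9-C4 with a bond order of 1.42 at the transition state, C3-C9 with a bond order of 1.50 and C4-C6 with a bond order of 1.34. In partner B the computed structure has C8-C2 with a bond order of 1.39. Between the two molecules, partner A has given up 0.14 e of charge at the transition state, and partner B has taken up 0.14 e of charge at the transition state. C3-C8 has made 29% of its change in bond order at the transition state, and C6-C2 has made 44% of its change in bond order. The two forming bonds have made 36% of their change in bond order on average. The blind forecast that the transition state would be central does not hold: the transition state is early.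

What remains is the energy of the step. What follows is electronic energy at ωB97M-V/def2-TZVP on geometries from B3LYP-D3(BJ)/def2-SVP in the gas phase, with each barrier counted from the separated molecules, wherever nothing else is named. The whole step comes to a -43.9 kcal/mol reaction energy at ωB97M-V/def2-TZVP//B3LYP-D3(BJ)/def2-SVP in the gas phase, in electronic energy, between the separate, relaxed molecules of the two sides. The cost of reaching the saddle point can be split by partner. The electronic distortion energy of partner B at B3LYP-D3(BJ)/def2-SVP in the gas phase, 10.9 kcal/mol, is smaller than that of partner A, 21.2 kcal/mol. The 21.2 kcal/mol of electronic energy to distort partner A, the 10.9 kcal/mol of electronic energy to distort partner B and the electronic interaction energy of -20.2 kcal/mol between them add up to the barrier of 11.9 kcal/mol in electronic energy above the separated molecules at B3LYP-D3(BJ)/def2-SVP in the gas phase. A continuum medium enters next. The barrier, counted from the separated molecules, moves by 1.0 kcal/mol on the way from the gas phase into the SMD (solvation model based on density) continuum model of acetonitrile, at B3LYP-D3(BJ)/def2-SVP, in electronic energy: the two values count as about the same. The last question is the height of the barrier in the gas phase. Level after level on the same structures (the saddle point and the minima on both sides, from B3LYP-D3(BJ)/def2-SVP), the barrier in electronic energy above the separated molecules in the gas phase reads 11.9 kcal/mol at B3LYP-D3(BJ)/def2-SVP, 15.4 kcal/mol at M06-2X/6-311+G(d,p), 14.0 kcal/mol at M06-2X/6-31G(d), 17.4 kcal/mol at M06-2X/def2-TZVP and 18.7 kcal/mol at ωB97M-V/def2-TZVP. The blind forecast of 19.0 kcal/mol for the barrier in electronic energy above the separated molecules at ωB97M-V/def2-TZVP//B3LYP-D3(BJ)/def2-SVP in the gas phase was 0.3 kcal/mol too high, which counts as a hit.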